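The bonds that form and break belong to the step `[Au+:5]<-1(<-[C:3](C)#[C:1]1c1cnc(-c2nn(c3ncccc23)Cc2c(F)cccc2)nc1[NH2:4])<-[P:2](C(C)C)(C(C)C)C(C)C>>[Au:5](<-[P:2](C(C)C)(C(C)C)C(C)C)[C:1]1c2cnc(-c3nn(Cc4c(F)cccc4)c4ncccc43)nc2[NH2+:4][C:3]=1C`. By the drawing, C3-N4 forms, and Au5-C3 breaks. The step is the closure of a five-membered ring by a neighbouring heteroatom on a gold-bound alkyne. At the start Au5 holds triisopropylphosphine. The same metal holds the alkyne side-on through C1 and C3. C3 bears a methyl group. C1 is bonded to a carbon of a pyrimidine ring, and the next ring carbon carries the amino nitrogen N4. The pyrimidine carbon between the ring nitrogens holds a pyrazolopyridine unit, whose pyrazole nitrogen bears a fluorobenzyl group. In the end drawing, gold sits on C1 alone with its phosphine, and C1, C3, N4 and the pyrimidine carbons bonded to C1 and N4 make up a new ring fused to the pyrimidine. There N4 keeps both hydrogens and C3 keeps its methyl group. A neural network potential named OrbMol v2 supplied structures and energies. The whole is a singly charged cation, taken without a counterion. This is one step of the cycle, from a complex treated as already formed.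

The drawing leaves the course of the step open. How far apart do C3 and N4 stand at the transition state, and how much of the hold of gold on C3 remains there? Does gold tighten onto C1 while it leaves C3? Does the carbon-carbon triple bond between C1 and C3 stretch before the ring is complete? How does the metal swing across the alkyne, and does the phosphine stay in line with C1?

The answers start with the atoms of the new ring. C3-N4 moves from 2.25 Å in the transition state to 1.52 Å in the product form. At the transition state Au5-C3 measures 2.78 Å; it is 2.32 Å in the reactant form and 3.07 Å in the product form. The second hold of the metal answers the next question. In the reactant form Au5-C1 is 2.32 Å, at the transition state 2.10 Å, in the product form 2.07 Å. C1-C3 goes from 1.23 Å in the reactant form to 1.26 Å in the transition structure and to 1.34 Å in the product form. The last question concerns the frame around the metal. The angle Au5-C1-C3 passes from 75° in the reactant form to 109° in the transition state and to 127° in the product form. The angle P2-Au5-C1 is 176° in the transition state and 179° in the product form.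

With the shape in hand, the energies follow. OrbMol v2 imitates ωB97M-V/def2-TZVPD, and a small network taught at this level on like steps corrected its electronic energies. Zero-point energy is left out of the electronic energies. Counting starts at the starting form, with gas-phase electronic energy, except where stated. The step carries an activation barrier of 24.5 kcal/mol in electronic energy, beside an activation barrier of 23.4 kcal/mol in free energy (298 K, one atmosphere, Grimme's treatment of low modes). The barrier rests on a single initial conformer. The end lies 4.7 kcal/mol above the start in electronic energy. That leaves 19.8 kcal/mol in electronic energy for the reverse step. In free energy at 298 K the end lies at 7.5 kcal/mol against the start. The thermal terms come from the potential without the correction.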